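`c1ccc([N:8]=[C:6]=[N:2]c2ccccn2)nc1.[O:5]=[CH:1][OH:3]`

The question is what this step does to its two molecules, bond by bond, and where its result stands within its class. C6 of the carbodiimide lies between N8 and N2, doubly bonded to each, and each of these two nitrogens carries a pyridine ring, joined through the ring carbon next to the ring nitrogen. In formic acid, C1 carries one hydrogen, a double bond to O5 and a single bond to O3, and O3 carries H3. The reaction, with its atoms labelled, is `c1ccc([N:8]=[C:6]=[N:2]c2ccccn2)nc1.[O:5]=[CH:1][OH:3]>>c1ccc([NH:8]/[C:6](=[N:2]/c2ccccn2)[O:5][CH:1]=[O:3])nc1`. The step drawn here, read from left to right, is an addition of a carboxylic acid to a carbodiimide over a ring of six, giving the O-acylisourea. The left side holds two molecules and the right side holds one, the adduct of the carbodiimide and the acid. Two bonds are new on the product side: N8-H3 and C6-O5. One bond is gone: O3-H3, so H3 passes from O3 to N8. Inside the acid part, O5-C1 drops to a single bond and C1-O3 rises to a double bond. The former carbonyl oxygen, O5, is now the link between C1 and C6, and the former hydroxyl oxygen, O3, is now the carbonyl oxygen of a formyl group. N8-C6 drops to a single bond. In the product, C6 bears O5, N8 and N2 and carries no hydrogen, while N8 bears the former H3, C6 and its pyridine ring. Reaction energies are differences between the separate, relaxed molecules of the two sides; the two levels differ in how the energy is computed, not in the structures: the geometries are those of B3LYP-D3(BJ)/def2-SVP; the comparison is of electronic energies in the gas phase. At B3LYP-D3(BJ)/def2-SVP this step's reaction energy is -22.2 kcal/mol; at B3LYP-D3(BJ)/def2-TZVP it is -15.1 kcal/mol: the reaction energy shifts by +7.1 kcal/mol. Over 71 counted steps of this class, the shift has a median of +6.5 kcal/mol, eight of ten from +6.1 kcal/mol to +7.3 kcal/mol; not among those counted, this step lies inside that span. As to a further step of the class, the estimate of the reaction energy at B3LYP-D3(BJ)/def2-TZVP is the value at B3LYP-D3(BJ)/def2-SVP plus 6.5 kcal/mol, with a margin of 0.8 kcal/mol, as far as that span reaches from the median; the margin tells how well the one level can stand in for the other in this class, not how accurate either is. Worked on this step, -22.2 kcal/mol plus 6.5 kcal/mol makes -15.7 kcal/mol, where B3LYP-D3(BJ)/def2-TZVP gives -15.1 kcal/mol, 0.6 kcal/mol away, inside the margin; without the median shift the two values lie 7.1 kcal/mol apart.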